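`CC[C:5]#[N+:3][CH2-:2].COC[C:4]#[N:1]`

One group is swapped and nothing else: the carbon C5 of the first reagent carries an ethyl group in one member of this pair and a hydrogen in the other. It pays to have both drawings in front of you. The ethyl member runs `CC[C:5]#[N+:3][CH2-:2].COC[C:4]#[N:1]>>CC[C:5]1=[N:3][CH2:2][N:1]=[C:4]1COC`. The hydrogen member runs `[CH:5]#[N+:3][CH2-:2].COC[C:4]#[N:1]>>COC[C:4]1=[N:1][CH2:2][N:3]=[CH:5]1`. Both members share the partner `COC[C:4]#[N:1]`, whose cyano carbon C4 carries a methoxymethyl group.

Reading the labels, C5-C4 forms and C2-N1 forms, and the two reagents end up as one molecule. The ethyl product `CC[C:5]1=[N:3][CH2:2][N:1]=[C:4]1COC` holds a five-membered ring, and the hydrogen product `COC[C:4]1=[N:1][CH2:2][N:3]=[CH:5]1` does too. The changed group sits right on a reacting atom: C5 gains a bond in the reaction, and the ethyl group or the hydrogen stays attached to it throughout.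

That leaves three things to ask. What does the swap do to the barrier? How far has each new bond come at the transition state in each member, starting with the bond on the changed carbon? And where does each reaction end?

For the energies that follow, energies are given in electronic energy at ωB97M-V/def2-TZVP//B3LYP-D3(BJ)/def2-SVP in the gas phase, unless something else is named, and a barrier is counted from the separated molecules. On the barrier, the barrier in electronic energy above the separated molecules at ωB97M-V/def2-TZVP//B3LYP-D3(BJ)/def2-SVP in the gas phase of the ethyl member lies 1.1 kcal/mol below that of the hydrogen member. Counted singly, the ethyl member has a barrier for the ethyl member of 4.8 kcal/mol in electronic energy above the separated molecules at ωB97M-V/def2-TZVP//B3LYP-D3(BJ)/def2-SVP in the gas phase. The hydrogen member has a barrier for the hydrogen member of 5.8 kcal/mol in electronic energy above the separated molecules at ωB97M-V/def2-TZVP//B3LYP-D3(BJ)/def2-SVP in the gas phase.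

Now to the transition states themselves, with the two structures laid side by side. Bond orders are Wiberg bond orders in the IAO basis, at B3LYP-D3(BJ)/def2-SVP. The bond to look at is C5-C4, on the carbon carrying the changed group, and then C2-N1, at the methylene carbon C2. Does the swap shift the share of its change that each bond has made, or how evenly the two bonds move? The two members are about the same in the mean share of their change in bond order that the two forming bonds have made, the share of its change in bond order that C5-C4 has made, the share of its change in bond order that C2-N1 has made and the synchronicity, all at the transition state. In the hydrogen member taken by itself, at the transition state of the hydrogen member, C5-C4 and C2-N1 are about equally far along. Placed on the road from the reagents to the ring, the transition state is early in both members.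

What remains is the end of the step, the ring-closed products. Comparing the two ends, the reaction energy in electronic energy between the separate, relaxed molecules of the two sides at ωB97M-V/def2-TZVP//B3LYP-D3(BJ)/def2-SVP in the gas phase for the ethyl member, -67.3 kcal/mol, is lower than that for the hydrogen member, -65.3 kcal/mol. A second pair of barriers stands beside the first, and the barrier in electronic energy above the separated molecules at B3LYP-D3(BJ)/def2-SVP in the gas phase for the hydrogen member, 3.3 kcal/mol, is higher than that for the ethyl member, 1.9 kcal/mol.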